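I begin with what is drawn: `O=C(Nc1ncc(C2([OH:2])CCC2)s1)c1ccc(F)c(Cl)c1.Cn1cc[n+:1]([C:7](C)=O)c1.CC(C)[C:6](=O)[O-:8]>>C[C:7](=O)[O:2]C1(c2cnc(NC(=O)c3ccc(F)c(Cl)c3)s2)CCC1.CC(C)[C:6](=O)[OH:8].Cn1cc[n:1]c1`. I read the left side atom by atom. The substrate has a four-membered carbon ring. O2 stands on that ring and carries H2. The acetyl methylimidazolium has its carbonyl carbon, C7, bonded to N1, and N1 carries the positive formal charge. The isobutyrate has O8 on C6, and O8 carries the negative formal charge. Now the right side. O2 is bonded to C7. The former H2 sits on O8. N1 has lost its bond to C7. No atom on this side carries a formal charge. So O2-C7 forms, H2-O8 forms, C7-N1 breaks and O2-H2 breaks. I commit to that reading.

The step is an acyl transfer from an acyl imidazolium ion to an alcohol, with a carboxylate taking the proton.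

The forecaster saw the structures, the changing bonds, the method and the questions, but no number. In the gas phase the forecaster pictured a tightly bound ion pair. The forecaster expected the carboxylate to pay a price for reorganising. It reasoned that the loss of the charges should make the step strongly downhill and pull the transition state early. The forecaster judged the main cost to be bringing O2 to C7 at a tertiary carbon with the base bound. It reasoned that a bare carboxylate should be strongly basic in the gas phase. It expected the proton to be largely transferred during the attack. The forecaster judged its barrier from these costs and gains. It expected C7-N1 to be long and weak in the cation and only moderately stretched at the transition state. It expected O2-C7 to be clearly longer than a finished ester bond. The forecaster thought that alkoxide character should let the attack work at a fairly long distance.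

Now I turn to the calculation. The measure is gas-phase electronic energy, from the path's first minimum; in that minimum the molecules form one complex. The energies and structures rest on the neural network potential OrbMol v2. The potential mimics ωB97M-V/def2-TZVPD. Each electronic energy carries a correction from a small network trained on similar steps at the potential's target DFT level.

How high is the climb? The computation finds a barrier that comes to 8.4 kcal/mol. The blind guess of 11.0 kcal/mol for the barrier turned out 2.6 kcal/mol too high. Next comes a -15.9 kcal/mol reaction energy from the first minimum to the last, with the products still together as one complex. The barrier starts from one arrangement and conformer of the partners, and a lower one is not ruled out.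

I take the proton next. The reactant has O2-H2 of length 1.02 Å at the path's reactant end. The saddle point has an O2-H2 separation of 1.49 Å in the transition structure and H2-O8 at 1.04 Å in the transition state. The product has H2-O8 at 0.98 Å at the path's product end.

How far have these bonds come? The bond orders are Wiberg's, from GFN2-xTB. The saddle point shows a bond order of 0.15 for O2-H2 at the saddle point, a bond order of 0.68 for H2-O8 and a bond order of 1.26 for C6-O8.

Now the bond between the substrate and the acetyl group. The computed saddle point has O2-C7 of length 1.96 Å. The guess of 1.80 Å for O2-C7 came out 0.16 Å too short. Its electronic picture there is a bond order of 0.34 for O2-C7. In the product I read O2-C7 at 1.37 Å in the path's last minimum.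

One bond remains, the one to the ring nitrogen. At the transition state I find a bond order of 0.82 for C7-N1 at the transition state. The reactant has C7-N1 of length 1.46 Å in the path's first minimum. The saddle point has C7-N1 at 1.52 Å. The forecast of 1.58 Å for C7-N1 came out 0.06 Å too long. Zero-point energy is left out of the electronic energies, while a hydrogen moves in this step. The path ends with the imidazole off the carbon, and a shallow adduct in between cannot be ruled out at the reference level.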